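`C[S-:1].[CH3:6][F:5]`

Student: When methanethiolate meets fluoromethane, how does the substitution run along its path, and how high is the hill?

Tutor: Start with the bonds. S1-C6 forms, and C6-F5 breaks; nothing else in the drawn structures has to change. The full equation, with labels on the reacting atoms, is `C[S-:1].[CH3:6][F:5]>>C[S:1][CH3:6].[F-:5]`. The sulfur partner is `C[S-:1]`, where S1 carries the formal negative charge and one methyl group. The carbon partner is `[CH3:6][F:5]`, a methyl carbon C6 bonded to F5. On the product side stand the thioether `C[S:1][CH3:6]`, in which S1 now holds two methyl groups, and the free anion `[F-:5]`. So the formal charge that began on sulfur ends on fluorine, and C6 exchanges one neighbour for another.

That leaves several things open, and the drawing settles none of them. Does the exchange happen in a single pass over one hill, or is there a resting place on the way? Where along the path does the top of the hill lie? How long are the two changing bonds there, and what bond order does each still have or already have? How high is the top? And where do the atoms stand close to the product end?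

Two conventions are needed to read what comes next. On the energies: what follows is electronic energy at B3LYP-D3(BJ)/ma-def2-SVP (with p functions on hydrogen) in a conductor-like polarizable continuum model of acetonitrile wherever nothing else is named, with each barrier counted from the complex of the two partners; the geometries were optimised in that medium too. On the bonds: the bond orders are of Wiberg's kind, in the IAO basis.

Take the shape of the path as the starting question. In the calculation, the path runs in one stage. With one hill to look for, the next thing to ask is its place, and the transition state comes at 50% of the stretch of the path in which the bonds change. Going by the bonds themselves, judged by how far the bond changes have come, the transition state is central.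

Now look at C6 at that place, with sulfur on one side and fluorine on the other, and read both distances and both bond orders side by side: 50% into the stretch of the path in which the bonds change, the electronic energy at B3LYP-D3(BJ)/ma-def2-SVP (with p functions on hydrogen) in a conductor-like polarizable continuum model of acetonitrile stands at 17.4 kcal/mol above the complex of the two partners; S1-C6 is 2.48 Å long (bond order 0.47), C6-F5 is 1.84 Å long (0.41).

You asked how the two changes are spread over the path. For the sulfur side, S1-C6 reaches half of its change at 52% of the stretch of the path in which the bonds change. For the fluorine side, C6-F5 reaches half of its change at 48% of that stretch.

The height of the hill is your second question. The geometry's own method yields a barrier in electronic energy above the complex of the two partners at B3LYP-D3(BJ)/ma-def2-SVP (with p functions on hydrogen) in a conductor-like polarizable continuum model of acetonitrile that comes to 17.4 kcal/mol. A single-point energy on the same structures returns a barrier in electronic energy above the complex of the two partners at ωB97M-V/def2-TZVP//B3LYP-D3(BJ)/ma-def2-SVP (with p functions on hydrogen) in a conductor-like polarizable continuum model of acetonitrile that comes to 22.1 kcal/mol.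

Finally, walk on toward the product end and look at the same two distances again, and at where the energy stands relative to the starting complex: 98% into the stretch of the path in which the bonds change, the electronic energy at B3LYP-D3(BJ)/ma-def2-SVP (with p functions on hydrogen) in a conductor-like polarizable continuum model of acetonitrile stands at 7.0 kcal/mol below the complex of the two partners; S1-C6 is 1.96 Å long (bond order 0.96), C6-F5 is 2.39 Å long (0.04).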